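The ring carries a dimethylamide group on one alkene carbon and a methyl group on the carbon next to sulfur, and the drawing shows where: `CN(C)C(=O)[C:8]1=[CH:7][C@@H:6](C)[S:4](=O)(=O)[CH2:5]1>>CN(C)C(=O)[C:8](/[CH:7]=[CH:6]/C)=[CH2:5].O=[S:4]=O`. As drawn, from left to right, this step is a cheletropic loss of sulfur dioxide from a 3-sulfolene to a diene.

The starting material `C[C@@H:6]1[CH:7]=[C:8](C(=O)N(C)C)[CH2:5][S:4]1(=O)=O` is a five-membered ring of four carbons and one sulfur, running C8, C7, C6, S4, C5 and back to C8. S4 carries two oxygens, which makes it a sulfone, and it is bonded to the two ring carbons C5 and C6. C5 is a methylene group lying between S4 and C8. C6 is a stereocentre as drawn, with a hydrogen, the methyl group, C7 and S4 on it. C7 bears one hydrogen and is double-bonded to C8. C8 bears no hydrogen; it holds the carbonyl carbon of the dimethylamide group, whose nitrogen has two methyl groups. C7 therefore stands between the carbon with the amide and the carbon with the methyl group.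

Two bonds break: C6-S4 and C5-S4. S4 leaves with its two oxygens as sulfur dioxide, `O=S=O`. C6-C7 rises to a double bond, C8-C5 rises to a double bond, and C7-C8 drops to a single bond. No hydrogen changes place. The diene `[CH2:5]=[C:8](/[CH:7]=[CH:6]/C)C(=O)N(C)C` is an open chain in which C5 is now a terminal methylene group and C6 is an alkene carbon bearing the methyl group and one hydrogen, with C8 and that methyl group drawn trans across the new C6-C7 double bond. C8 still carries the dimethylamide group and is joined to C7 by the single bond between the two alkene units.

Both barriers are electronic energies in the gas phase, counted from the reactant at its lowest located minimum, on geometries from B3LYP-D3(BJ)/def2-SVP. This step's barrier reads 30.0 kcal/mol at M06-2X/def2-TZVP and 32.4 kcal/mol at ωB97M-V/def2-TZVP, a move by +2.4 kcal/mol. Among the 477 steps of its class computed alike the median move is +2.1 kcal/mol; between +1.7 kcal/mol and +2.7 kcal/mol lie eight of ten: this step lies inside that span. A next step of this class computed alike: its barrier at M06-2X/def2-TZVP plus the class's median, give or take 0.6 kcal/mol, is what to expect at ωB97M-V/def2-TZVP: it held in eight of ten or more of these steps. For this step too the sum came within the allowance: 32.1 kcal/mol, 0.3 kcal/mol from its barrier at ωB97M-V/def2-TZVP.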